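`C[C@@H]1[C@@H](C(F)(F)F)[C@:5]2(C)[N:1]=[N:2][C@H:9]1[N:3]=[N:7]2`

C5 carries a methyl group and is joined to the ring carbon that bears the trifluoromethyl group. C9 carries a hydrogen and is joined to the ring carbon that bears the other methyl group. Two bridges of two nitrogens each span these carbons: N1 and N2 form one, with N1 on C5 and N2 on C9; N7 and N3 form the other, with N7 on C5 and N3 on C9.

What does the step do to this cage? It is drawn as `C[C@@H]1[C@@H](C(F)(F)F)[C@:5]2(C)[N:1]=[N:2][C@H:9]1[N:3]=[N:7]2>>C[C@@H]1[C@@H](C(F)(F)F)[C:5](C)=[N:1][N:2]=[CH:9]1.[N:3]#[N:7]`.

As drawn, from left to right, this step is a retro-Diels-Alder loss of dinitrogen from the bicyclic adduct of an azine and an alkene.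

C5-N7 and N3-C9 break, so the bridge of N3 and N7 leaves as dinitrogen, with N3-N7 ending as its triple bond. C5-N1 rises to a double bond, C9-N2 rises to a double bond, and N1-N2 drops to a single bond.

What should this cost, and what should it pay back? The forecaster reasoned that the bond breaking would be compensated synchronously by the strengthening nitrogen-nitrogen bond and the two new double bonds. It expected a barrier that would be low for a thermal reaction. A very strongly downhill reaction was expected too, since dinitrogen would leave with its very strong triple bond and the organic ring would gain conjugation.

How high is the climb, then? What follows is electronic energy at ωB97M-V/def2-TZVP on geometries from B3LYP-D3(BJ)/def2-SVP in the gas phase wherever nothing else is named, with each barrier counted from the reactant at its lowest located minimum. The calculation finds a barrier of 13.0 kcal/mol in electronic energy above the reactant at its lowest located minimum at ωB97M-V/def2-TZVP//B3LYP-D3(BJ)/def2-SVP in the gas phase.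

The blind forecast of 16.0 kcal/mol for the barrier in electronic energy above the reactant at its lowest located minimum at ωB97M-V/def2-TZVP//B3LYP-D3(BJ)/def2-SVP in the gas phase lies 3.0 kcal/mol over the calculated value.

How far does the choice of method move that figure? Set side by side, the barrier in electronic energy above the reactant at its lowest located minimum in the gas phase, always with the saddle point and the minima on both sides as optimised at B3LYP-D3(BJ)/def2-SVP, comes to 9.8 kcal/mol at B3LYP-D3(BJ)/def2-SVP, 9.4 kcal/mol at B3LYP/6-31G(d), 8.6 kcal/mol at B3LYP-D3(BJ)/def2-TZVP and 13.0 kcal/mol at ωB97M-V/def2-TZVP. Going from B3LYP-D3(BJ)/def2-SVP to B3LYP/6-31G(d)//B3LYP-D3(BJ)/def2-SVP, in electronic energy in the gas phase, moves the barrier, counted from the reactant at its lowest located minimum, by 0.4 kcal/mol, which counts as about the same. A second comparison starts from the same point: going from B3LYP-D3(BJ)/def2-SVP to B3LYP-D3(BJ)/def2-TZVP//B3LYP-D3(BJ)/def2-SVP, in electronic energy in the gas phase, lowers the barrier, counted from the reactant at its lowest located minimum, by 1.2 kcal/mol.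

Does a continuum around the molecule change the picture of the climb? Going from the gas phase to a conductor-like polarizable continuum model of acetonitrile at B3LYP-D3(BJ)/def2-SVP, in electronic energy, moves the barrier, counted from the reactant at its lowest located minimum, by 0.1 kcal/mol, which counts as about the same. Next, going from the gas phase to the SMD (solvation model based on density) continuum model of acetonitrile at B3LYP-D3(BJ)/def2-SVP, in electronic energy, moves the barrier, counted from the reactant at its lowest located minimum, by 0.5 kcal/mol, which counts as about the same. For the other solvent, going from the gas phase to a conductor-like polarizable continuum model of toluene at B3LYP-D3(BJ)/def2-SVP, in electronic energy, moves the barrier, counted from the reactant at its lowest located minimum, by 0.1 kcal/mol, which counts as about the same, and going from the gas phase to the SMD (solvation model based on density) continuum model of toluene at B3LYP-D3(BJ)/def2-SVP, in electronic energy, moves the barrier, counted from the reactant at its lowest located minimum, by 0.3 kcal/mol, which counts as about the same.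

Where does the step lead? The path closes with a -36.7 kcal/mol reaction energy in electronic energy between the minima at the two ends of the path at ωB97M-V/def2-TZVP//B3LYP-D3(BJ)/def2-SVP in the gas phase. Beside it stands a -34.7 kcal/mol reaction energy in electronic energy between the minima at the two ends of the path at B3LYP-D3(BJ)/def2-SVP in the gas phase. Last comes a -35.8 kcal/mol reaction energy in electronic energy between the separate, relaxed molecules of the two sides at ωB97M-V/def2-TZVP//B3LYP-D3(BJ)/def2-SVP in the gas phase.

The blind forecast of -55.0 kcal/mol for the reaction energy in electronic energy between the separate, relaxed molecules of the two sides at ωB97M-V/def2-TZVP//B3LYP-D3(BJ)/def2-SVP in the gas phase lies 19.2 kcal/mol under the calculated value.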